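Start with the drawing: `COC[C:5]1=[CH:8][CH:3]=[CH:9][C@:4]1(C)[CH:7]=O>>COC[C@@:5]1([CH:7]=O)[CH:8]=[CH:3][CH:9]=[C:4]1C`. The forecaster pictured the formyl carbon travelling from C4 to C5 and touching both ends at once. Now read the drawing for yourself. Both sides show a five-membered ring. C4 and C5 are neighbours in it. On the left, C7 is bonded to C4, which also bears a methyl group. On the right, C7 is bonded to C5, which bears the methoxymethyl group. So C7-C5 forms and C7-C4 breaks. In the ring, C4-C9 and C8-C3 each rise to a double bond, while C5-C8 and C3-C9 each drop to a single bond. The step drawn here, read from left to right, is a [1,5]-sigmatropic shift of an acyl group around a cyclopentadiene ring.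

What would you look for from the structures alone? The forecaster reasoned that the low-lying pi-star orbital of the carbonyl group would accept electron density from the ring in the bridged arrangement, and that this would keep the barrier down. The forecaster judged that the methyl group and the methoxymethyl group should bias the shift only weakly. It reasoned that the shift should be close to thermoneutral. The forecaster concluded that the transition state would be central, with C7 roughly equidistant from C4 and C5 and both partial bonds stretched. The forecaster guessed a length for each partial bond and a height for the barrier.

Now to the calculation. How long does the breaking bond get? The optimised structures have C7-C4 measuring 1.55 Å at the reactant end of the path and C7-C4 measuring 1.86 Å at the transition state. The forecast of 2.15 Å for C7-C4 was 0.29 Å too long. And the forming bond? Its two values are C7-C5 measuring 1.55 Å at the product end of the path and C7-C5 measuring 1.87 Å at the transition state. The forecast of 2.20 Å for C7-C5 was 0.33 Å too long. Set the two side by side: C7-C5 at the transition state, 1.87 Å, and C7-C4, 1.86 Å, are about the same.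

Next you need a second measure. By bond order is meant the Wiberg bond order in the IAO basis, by charge the IAO charge, at B3LYP-D3(BJ)/def2-SVP. How far have the two bonds to C7 come? The saddle point carries a C7-C5 bond order of 0.44 at the transition state and a C7-C4 bond order of 0.45. In terms of progress, C7-C5 stands at 47% of its change in bond order, and C7-C4 stands at 53% of its change in bond order. The two forming and breaking bonds have made 50% of their change in bond order on average. The blind forecast that the transition state would be central holds: this is a central transition state. Along the path the bonds change in one stage.

What about the ring? For the two bonds drawn double on the right, the computed structure has a C4-C9 bond order of 1.28 at the transition state and a C8-C3 bond order of 1.43. For the two bonds drawn double on the left, it has a C5-C8 bond order of 1.29 and a C3-C9 bond order of 1.44.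

And the charges? The migrating carbon carries a charge of 0.27 e on C7 at the reactant end of the path, then a charge of 0.26 e on C7 at the transition state. The ring carbon it leaves has a charge of -0.02 e on C4 at the reactant end of the path, then a charge of 0.02 e on C4 at the transition state. The ring carbon it joins has a charge of -0.01 e on C5 at the reactant end of the path, then a charge of -0.02 e on C5 at the transition state.

How high is the climb? The level is ωB97M-V/def2-TZVP//B3LYP-D3(BJ)/def2-SVP in the gas phase, the energies are given in free energy (harmonic, 1 atm) and a barrier is counted from the minimum at the reactant end of the path, unless something else is named. The step as a whole comes with a 0.3 kcal/mol reaction energy between the minima at the two ends of the path, in free energy (harmonic, 1 atm) at ωB97M-V/def2-TZVP//B3LYP-D3(BJ)/def2-SVP in the gas phase. Keeping the structures of the saddle point and of the minima on both sides as B3LYP-D3(BJ)/def2-SVP gave them, the barrier in free energy (harmonic, 1 atm) above the minimum at the reactant end of the path in the gas phase is 12.8 kcal/mol at B3LYP-D3(BJ)/def2-SVP, 12.1 kcal/mol at M06-2X/6-31G(d), 12.0 kcal/mol at M06-2X/def2-TZVP, 13.7 kcal/mol at ωB97X-D/6-311+G(d,p) and 13.6 kcal/mol at ωB97M-V/def2-TZVP. The blind forecast of 21.5 kcal/mol for the barrier in free energy (harmonic, 1 atm) above the minimum at the reactant end of the path at ωB97M-V/def2-TZVP//B3LYP-D3(BJ)/def2-SVP in the gas phase was 7.9 kcal/mol too high.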